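Let us begin with what the forecaster could see and what it could not: it had the drawn structures and the bonds that change, and none of the calculation's numbers. We put the same drawing on the board: `[N:4]1(CCN(c2ccc(cc2)F)CC1)Cn1c2c(oc1=O)cccn2.C=C[CH2:6][Br:8]>>C1CN(CC[N+:4]1([CH2:6]C=C)Cn1c2ncccc2oc1=O)c1ccc(cc1)F.[Br-:8]`. What happens here is an SN2 attack on an alkyl halide by a tertiary amine. On the left stand two neutral molecules, the substrate with its ring nitrogen N4 and the allyl bromide with Br8 on C6. On the right N4 carries a positive charge and four carbon neighbours, and Br8 is a bromide anion. N4-C6 forms and C6-Br8 breaks.

What would somebody expect from that drawing alone? The forecaster thought that N4 should be a weaker nucleophile than a simple trialkylamine. It reasoned that the methylene bridge to the acylated ring nitrogen would draw electrons away from N4 and raise the barrier. It expected help from the vinyl group beside C6 and from bromide as a good leaving group. The forecaster argued that nothing would stabilise the charge separation between the two partners. It concluded that the transition state should be late. The forecaster pictured C6-Br8 stretched there and N4-C6 close to its final length. It judged these effects against each other and guessed a figure for the barrier and for each of the two distances.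

Now we turn to the calculation. Energies are gas-phase electronic energy, measured from the separated molecules, except where stated. Both energies and geometries were produced by OrbMol v2 (a neural network potential).

How high is the step? The computation shows a 23.3 kcal/mol barrier. The blind forecast of 18.0 kcal/mol for the barrier proved 5.3 kcal/mol too low. The path was traced from one initial conformer.

Let us look at the three atoms at the centre of the step. The optimised transition state has N4-C6-Br8 at 155° at the saddle point.

How far have the two bonds changed in that picture? GFN2-xTB supplied the Wiberg bond orders and the charges. We read N4-C6 with a bond order of 0.34 in the transition structure and C6-Br8 with a bond order of 0.44.

For the distances we want the pictures on either side as well. The reactant has C6-Br8 measuring 1.96 Å at the reactant end, and the product has N4-C6 at 1.52 Å at the path's product end.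

We turn to the forming bond, where the computed structure shows N4-C6 at 1.98 Å in the transition structure. The guess of 2.05 Å for N4-C6 came out 0.07 Å too long. Even so, the bond is longer at the saddle than the forecaster's description of it as close to its final length would suggest.

On the bromine side of C6 we write down a C6-Br8 distance of 2.60 Å at the saddle. The forecast of 2.48 Å for C6-Br8 turned out 0.12 Å too short. The potential was trained to match ωB97M-V/def2-TZVPD.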